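In `CC/[CH:1]=[N+:6](/C)[O-:4]` C1 carries an ethyl group and a hydrogen, and N6 carries a methyl group and O4. In `C[C:7](C(F)(F)F)=[CH2:3]` C7 carries a methyl group and the trifluoromethyl group, while C3 is an unsubstituted methylene end. The drawn product is `CC[C@H:1]1[N:6](C)[O:4][CH2:3][C@:7]1(C)C(F)(F)F`. The step drawn here, read from left to right, is a 1,3-dipolar cycloaddition of a nitrone to an alkene. Two bonds form, C1-C7 and O4-C3. C1-N6 drops to a single bond, and C7-C3 drops to a single bond. The product holds a five-membered ring made of C1, N6, O4, C3 and C7. The transition state is exo, with methyl as the reference group.

From the structures one would expect two opposing influences on the barrier. The forecaster reasoned that the trifluoromethyl group should pull down the orbital energies of the alkene and improve the orbital match with the nitrone. That better match should bring the barrier down. Against that the forecaster argued that the bond at C7 would land on a carbon already bearing two substituents and that this would push the barrier up. For the reaction energy, the forecaster reasoned that trading two pi bonds for two sigma bonds and closing a ring should release energy. The trifluoromethyl group was thought to stabilise the saturated product somewhat. The new quaternary centre at C7 and a supposed loss of conjugation of the nitrone with the ethyl group were expected to push the other way, though the latter premise is mistaken, since the saturated ethyl group can only hyperconjugate.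

For the energies that follow, unless the sentence names something else, read every energy as electronic energy at ωB97M-V/def2-TZVP on geometries from B3LYP-D3(BJ)/def2-SVP in the gas phase and every barrier as measured from the separated molecules. The calculation arrives at a 14.9 kcal/mol barrier at ωB97M-V/def2-TZVP//B3LYP-D3(BJ)/def2-SVP in the gas phase, in electronic energy, above the separated molecules. On the height of the saddle point, the blind forecast of 13.0 kcal/mol for the barrier in electronic energy above the separated molecules at ωB97M-V/def2-TZVP//B3LYP-D3(BJ)/def2-SVP in the gas phase proved 1.9 kcal/mol too low, which counts as a hit.

The separated molecules are one possible zero. The two partners also form a complex, and from that minimum the same saddle point stands at a 21.1 kcal/mol barrier at ωB97M-V/def2-TZVP//B3LYP-D3(BJ)/def2-SVP in the gas phase, in electronic energy, above the complex of the two partners. How far apart do the two zeros lie on the level of the geometries? Counted from the complex of the two partners the barrier in electronic energy at B3LYP-D3(BJ)/def2-SVP in the gas phase is 9.0 kcal/mol higher than counted from the separated molecules. One caution: in a basis of this size each partner borrows the other's basis functions once the two are close, which lowers the complex and the transition state by a few kcal/mol against the separated molecules (basis-set superposition).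

The next question is how the barrier depends on the level of theory. Level after level on the same structures (the saddle point and the minima on both sides, from B3LYP-D3(BJ)/def2-SVP), the barrier in electronic energy above the separated molecules in the gas phase reads 8.8 kcal/mol at B3LYP-D3(BJ)/def2-SVP, 12.8 kcal/mol at M06-2X/6-311+G(d,p), 14.0 kcal/mol at PBE0-D3(BJ)/def2-TZVP, 17.5 kcal/mol at ωB97X-D/def2-TZVP and 14.9 kcal/mol at ωB97M-V/def2-TZVP. Set against the level of the geometries, in electronic energy in the gas phase, the change from B3LYP-D3(BJ)/def2-SVP to M06-2X/6-311+G(d,p)//B3LYP-D3(BJ)/def2-SVP raises the barrier, counted from the separated molecules, by 4.0 kcal/mol. Likewise, in electronic energy in the gas phase, the change from B3LYP-D3(BJ)/def2-SVP to PBE0-D3(BJ)/def2-TZVP//B3LYP-D3(BJ)/def2-SVP raises the barrier, counted from the separated molecules, by 5.2 kcal/mol. In the same comparison, in electronic energy in the gas phase, the change from B3LYP-D3(BJ)/def2-SVP to ωB97X-D/def2-TZVP//B3LYP-D3(BJ)/def2-SVP raises the barrier, counted from the separated molecules, by 8.7 kcal/mol.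

The path ends with a -24.6 kcal/mol reaction energy at ωB97M-V/def2-TZVP//B3LYP-D3(BJ)/def2-SVP in the gas phase, in electronic energy, between the minima at the two ends of the path. The calculation also gives a -18.5 kcal/mol reaction energy at B3LYP-D3(BJ)/def2-SVP in the gas phase, in electronic energy, between the minima at the two ends of the path. The step has a -30.9 kcal/mol reaction energy at ωB97M-V/def2-TZVP//B3LYP-D3(BJ)/def2-SVP in the gas phase, in electronic energy, between the separate, relaxed molecules of the two sides. The blind forecast of -30.0 kcal/mol for the reaction energy in electronic energy between the separate, relaxed molecules of the two sides at ωB97M-V/def2-TZVP//B3LYP-D3(BJ)/def2-SVP in the gas phase proved 0.9 kcal/mol too high, which counts as a hit.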